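Before anyone writes a number on this board, let us settle what the forecaster has in front of it and what it lacks. It sees the structures of the two molecules and of the ring they make, the bonds that change, the level and the medium, and the questions: how high the barrier stands, and how long the changing bonds are at the saddle point. It sees no number from the calculation: no length, no charge, no energy. We start where it starts, with the drawing. We write the reaction down as drawn: `CC(=O)[CH:7]=[N+:1]=[N-:8].c1cc([C:6]#[CH:4])co1>>CC(=O)[C@@H:7]1[N:1]=[N:8][CH:4]=[C:6]1c1ccoc1`. As drawn, from left to right, this step is a 1,3-dipolar cycloaddition of a diazo compound to an alkyne. Partner A is `CC(=O)[CH:7]=[N+:1]=[N-:8]`, which bears N1, C7 and N8, and partner B is `[CH:4]#[C:6]c1ccoc1`, which bears C4 and C6.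

Let us walk along partner A. C7 carries a hydrogen and the acetyl group and is bonded to N1, and N1 is bonded to N8 at the end of the chain. In partner B the furan ring stands on C6, and C6 is joined by a triple bond to C4, which carries a hydrogen. Two bonds form, C7-C6 and N8-C4, and they close a ring of five atoms: C7, N1, N8, C4 and C6. In the drawn product C7-N1 drops to a single bond, and C6-C4 stands as a double bond where the left side has a triple bond. The acetyl group stays on C7 and the furan ring stays on C6. That much anyone can read from the drawing.

Now the forecaster's reasoning. The forecaster reasoned that the acetyl group on C7 would pull electron density out of the dipole. It reasoned that the furan ring on C6 would feed electron density into the alkyne. The forecaster judged that C6 should then be the better stabilized site for partial positive or radical character. It concluded that C7-C6 should be the shorter contact at the transition state and that N8-C4 should be the longer one. The forecaster judged that both contacts would stay well beyond their final bond lengths. It inferred that the transition state should sit on the early side of the path. The forecaster thought that partner A, with its acetyl group, should react sluggishly. It argued that the stiff linear alkyne of partner B should be a poor partner as well. Those two arguments would fix its figure for the barrier.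

With that on the board we open the calculation. It finds a saddle point with a single imaginary frequency of 479i cm-1, and the path has a single stage. We take the two contacts in turn. The optimised structure has C7-C6 measuring 2.32 Å at the transition state; the forecast of 2.22 Å for C7-C6 was 0.10 Å too short, which counts as a hit. Turning to the nitrogen end of partner A, the same structure has N8-C4 measuring 2.15 Å. The forecast of 2.42 Å for N8-C4 was 0.27 Å too long. The guess that C7-C6 would be the shorter contact does not hold: N8-C4 is the shorter one. The ring, once closed, has C7-C6 measuring 1.51 Å at the product end of the path and N8-C4 measuring 1.41 Å. What moves across the saddle? Of the stretching of the two forming bonds in the imaginary mode, C7-C6 makes up 53%, and of the stretching of the two forming bonds in the imaginary mode, N8-C4 makes up 47%.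

Next we ask what the two partners do to each other's electrons and bonds. Charges are IAO charges and bond orders are Wiberg bond orders in the IAO basis, at B3LYP-D3(BJ)/def2-SVP. Charge comes first: partner A has given up 0.06 e of charge at the transition state, and partner B has taken up 0.06 e of charge at the transition state. Atom by atom, the calculation places -0.27 e on C7 at the reactant end of the path beside -0.18 e on C7 at the transition state. The other end of the chain has -0.09 e on N8 at the reactant end of the path beside -0.06 e on N8 at the transition state. In partner B we read -0.02 e on C6 at the reactant end of the path beside -0.05 e on C6 at the transition state. Its terminal carbon has -0.24 e on C4 at the reactant end of the path beside -0.24 e on C4 at the transition state.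

Now the bonds themselves. The two new contacts come to C7-C6 with a bond order of 0.29 and N8-C4 with a bond order of 0.33. Within the partners the computed structure has C7-N1 with a bond order of 1.26, C6-C4 with a bond order of 2.44 and N1-N8 with a bond order of 2.27. Set against the whole path, C7-C6 stands at 29% of its change in bond order, and N8-C4 stands at 28% of its change in bond order. On average the two forming bonds stand at 29% of their change in bond order, and the calculation gives a synchronicity of 0.99 at the transition state. C7-C6 and N8-C4 are about equally far along at the transition state. As to the place of the saddle on the path, the blind forecast that the transition state would be early holds: this is an early transition state.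

One thing remains on the board, the energy. The setting, unless another is named: free energy (low modes after Grimme, 1 M), ωB97M-V/def2-TZVP//B3LYP-D3(BJ)/def2-SVP, the gas phase, with a barrier measured from the complex of the two partners. For the ring closure as a whole we have a reaction energy that comes to -38.4 kcal/mol in free energy (low modes after Grimme, 1 M) between the minima at the two ends of the path at ωB97M-V/def2-TZVP//B3LYP-D3(BJ)/def2-SVP in the gas phase. The climb to the saddle point comes out as a barrier of 27.0 kcal/mol in free energy (low modes after Grimme, 1 M) above the complex of the two partners at ωB97M-V/def2-TZVP//B3LYP-D3(BJ)/def2-SVP in the gas phase. The blind forecast of 24.0 kcal/mol for the barrier in free energy (low modes after Grimme, 1 M) above the complex of the two partners at ωB97M-V/def2-TZVP//B3LYP-D3(BJ)/def2-SVP in the gas phase was 3.0 kcal/mol too low.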